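I begin at the reactant end of the path, with the two molecules as drawn. Here is the reaction: `C[C:2]#[N+:5][CH2-:9].C/[CH:6]=[CH:1]/C1CCC1>>C[C:2]1=[N:5][CH2:9][C@@H:6](C)[C@@H:1]1C1CCC1`. As drawn, from left to right, this step is a 1,3-dipolar cycloaddition of a nitrile ylide to an alkene.

I take the structures one at a time. The first is `[CH2-:9][N+:5]#[C:2]C`. Its reacting chain is C2, N5 and C9. N5 sits in the middle, with a triple bond on its C2 side and a formal positive charge. C9 is a methylene end with a formal negative charge. C2 carries a methyl group. The second is `C/[CH:6]=[CH:1]/C1CCC1`. Its double bond runs between C1 and C6. C6 carries a methyl group. C1 carries a four-membered carbon ring.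

Now the other side, `C[C:2]1=[N:5][CH2:9][C@@H:6](C)[C@@H:1]1C1CCC1`. The product holds a five-membered ring. I walk round it: C2, N5, C9, C6, C1, and back to C2. So two bonds form, C2-C1 and C9-C6. C1-C6 drops to a single bond. N5 ends up with a double bond to C2 and no formal charge. The four-membered ring and both methyl groups stay as they were. C1 and C6 are drawn as stereocentres in the product.

Before any number, I fix the terms. For the path, energies are given in electronic energy at B3LYP-D3(BJ)/def2-SVP in the gas phase and a barrier is counted from the complex of the two partners, unless something else is named. For the bonds, the charges are IAO charges and the bond orders are of Wiberg's kind, in the IAO basis.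

I keep my eye on C2-C1 and C9-C6. 26% into the stretch of the path in which the bonds change, the electronic energy at B3LYP-D3(BJ)/def2-SVP in the gas phase stands at 8.7 kcal/mol above the complex of the two partners; C2-C1 is 2.54 Å long (bond order 0.13), C9-C6 is 2.67 Å long (0.13).

Where does the transition state lie? The transition state lies at 38% of the stretch of the path in which the bonds change.

How high is it? The calculation gives a barrier that comes to 9.8 kcal/mol above the complex of the two partners, in electronic energy at B3LYP-D3(BJ)/def2-SVP in the gas phase. Beside it stands a barrier that comes to 11.6 kcal/mol above the complex of the two partners, in electronic energy at ωB97M-V/def2-TZVP//B3LYP-D3(BJ)/def2-SVP in the gas phase.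

How far have the two forming bonds come at the transition state? Early or late is judged here by the bond orders: on average the two forming bonds have come 24% of their way at the transition state (early under 40%, late over 60%), which makes it early; the place on the way, in per cent of the stretch, is a second measure. The path runs in one stage.

Then I look at C2-C1 and C9-C6 once more. 50% into the stretch of the path in which the bonds change, the electronic energy at B3LYP-D3(BJ)/def2-SVP in the gas phase stands at 7.6 kcal/mol above the complex of the two partners; C2-C1 is 2.30 Å long (bond order 0.38), C9-C6 is 2.32 Å long (0.42).

I note that the path goes on beyond the point at 50% of that stretch: the energy there is still 73.0 kcal/mol above the minimum at the product end of the path. For the step I record a -65.4 kcal/mol reaction energy between the minima at the two ends of the path, in electronic energy at B3LYP-D3(BJ)/def2-SVP in the gas phase. B3LYP-D3(BJ)/def2-SVP puts this step's reaction energy too high: on the same geometries ωB97M-V/def2-TZVP gives -73.8 kcal/mol.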